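Notes to self on the addition of `C=CC[N+:1](=[CH2:4])[O-:6]` to `[CH2:2]=[CH:8]OC(C)=O`. What the forecaster could see: the two drawn reactants, the drawn product `C=CCN1CC[C@H](OC(C)=O)O1`, the list of bonds that change, and the method to be used. What it could not see: any energy, any distance, any bond order.

Reading the drawings is quick. Partner A is `C=CC[N+:1](=[CH2:4])[O-:6]`, which bears N1, C4 and O6, and partner B is `[CH2:2]=[CH:8]OC(C)=O`, which bears C2 and C8. The product holds a ring of five atoms: N1, C4, C2, C8 and O6. So two new bonds are needed, C4-C2 forms and O6-C8 forms. C4-N1 drops to a single bond and C2-C8 drops to a single bond. The allyl group stays on N1 and the acetoxy group stays on C8, both untouched from left to right. The reacting atoms form a ring of five atoms at the saddle point, and the approach is the endo one.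

Now the reasoning of the forecaster, kept short. The forecaster pictured both new bonds being made in a single step. It reasoned that the methylene end C2 would be the nucleophilic end of the alkene, and that it should pair with C4. The forecaster argued that the acetoxy group would stabilise positive character building up on C8, so the carbon-oxygen contact should trail the carbon-carbon one. The carbon-carbon distance at the saddle point was therefore expected to be the shorter of the two. The allyl group was expected to be a spectator. For the height of the climb, the forecaster thought of the usual range for additions of this kind to a plain monosubstituted alkene, and it reasoned that the ester group should push the value up somewhat. The forecaster assumed that making two sigma bonds and a ring should release much energy, so the saddle point should come early, with both new bonds expected to be still long against their final values.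

On to the calculation, geometry before energy. For the carbon-carbon contact the optimised saddle point has a C4-C2 distance of 2.12 Å at the transition state, against a C4-C2 distance of 1.53 Å at the product end of the path. The blind forecast of 2.15 Å for C4-C2 at the transition state is 0.03 Å longer than the calculated value and counts as a hit. The carbon-oxygen contact comes next, with an O6-C8 distance of 2.17 Å, and the ring ends up with an O6-C8 distance of 1.41 Å at the product end of the path. On that length, the blind forecast of 2.35 Å for O6-C8 at the transition state is 0.18 Å longer than the calculated value.

Distances are one way to look at the bonds, and bond orders are the other. A note on definitions: the bond orders are of Wiberg's kind, in the IAO basis and the charges are IAO charges, at B3LYP-D3(BJ)/def2-SVP. In these terms C4-C2 has made 43% of its change in bond order at the transition state, and O6-C8 has made 32% of its change in bond order. As a single figure for the pair, the two forming bonds have made 38% of their change in bond order on average. Where that places the saddle point on the path: the blind forecast that the transition state would be early holds: this is an early transition state.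

Energies close the notes. The convention, said once: unless something else is named, an energy here is an electronic energy with zero-point energy at ωB97M-V/def2-TZVP on geometries from B3LYP-D3(BJ)/def2-SVP in the gas phase, and a barrier is counted from the separated molecules. From reactants to ring the calculation gives a -36.9 kcal/mol reaction energy in electronic energy with zero-point energy between the separate, relaxed molecules of the two sides at ωB97M-V/def2-TZVP//B3LYP-D3(BJ)/def2-SVP in the gas phase. The climb to the saddle point is a barrier in electronic energy with zero-point energy above the separated molecules at ωB97M-V/def2-TZVP//B3LYP-D3(BJ)/def2-SVP in the gas phase that comes to 16.6 kcal/mol. The blind forecast of 15.0 kcal/mol for the barrier in electronic energy with zero-point energy above the separated molecules at ωB97M-V/def2-TZVP//B3LYP-D3(BJ)/def2-SVP in the gas phase lies 1.6 kcal/mol under the calculated value and counts as a hit.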